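The step is drawn as `CC[c:5]1o[n:6][c:9](N)[cH:4]1>>CC[C:5]12O[N:6]1[C:9](N)=[CH:4]2`: an ethyl group sits on C5, an amino group on C9 and a hydrogen on C4, while N6 bears no substituent and is bonded to the ring oxygen. In this step a carbon-nitrogen bond forms, an aromatic carbon-carbon bond becomes a double bond, an aromatic carbon-carbon bond becomes a single bond, an aromatic carbon-nitrogen bond becomes a single bond, an aromatic carbon-oxygen bond becomes a single bond and an aromatic nitrogen-oxygen bond becomes a single bond; the steps of its class, steps that start from one molecule, taken from two public data sets and computed anew, all share this pattern of bonds between the same elements. Of a structure only the changing bonds, and which of them have an atom in common, decide on membership; 10 non-hydrogen atoms is the largest member's size. The reactant is an isoxazole, a five-membered aromatic ring in which the oxygen links C5 to N6 and C4 links C5 to C9. C5 and N6 share no bond in this ring: the oxygen is the one atom between them on one side, C4 and C9 the two atoms between them on the other. One molecule goes in and one comes out, an isomer of the reactant. C5-N6 forms. C5-C4 drops to a single bond and C9-N6 drops to a single bond, and C9-C4 rises to a double bond. The product is bicyclic: a three-membered ring of C5, oxygen and N6 and a four-membered ring of C5, N6, C9 and C4 have C5-N6 in common. C5 now bears four non-hydrogen neighbours, the ethyl group, the oxygen, N6 and C4, and N6 bears three, the oxygen, C5 and C9. Gas phase, electronic energies, barriers from the minimum at the reactant end of the path; the geometries come from B3LYP-D3(BJ)/def2-SVP. At B3LYP-D3(BJ)/def2-SVP this step's barrier is 89.4 kcal/mol, at ωB97M-V/def2-TZVP 86.2 kcal/mol: a move by -3.2 kcal/mol. In its class, 33 steps computed alike, the same change comes to -3.3 kcal/mol in the median and to between -4.0 kcal/mol and -2.8 kcal/mol in eight of ten: this step lies inside that span. The barrier at B3LYP-D3(BJ)/def2-SVP with the class's median added came within 0.7 kcal/mol of the barrier at ωB97M-V/def2-TZVP in eight of ten or more of these steps: allow for as much on a next step of the class. Left as it stands, this step's 89.4 kcal/mol at B3LYP-D3(BJ)/def2-SVP lies 3.2 kcal/mol from its barrier at ωB97M-V/def2-TZVP; the class's median added gives a sum of 86.1 kcal/mol, 0.1 kcal/mol away: within the allowance. This step is one of the 33 steps counted.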